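`[CH2:2]=[O+:5][O-:7].N#Cc1cccc([CH:6]=[CH2:8])c1>>N#Cc1cccc([CH:6]2[CH2:2][O:5][O:7][CH2:8]2)c1`

`[CH2:2]=[O+:5][O-:7].c1csc([CH:6]=[CH2:8])c1>>c1csc([CH:6]2[CH2:2][O:5][O:7][CH2:8]2)c1`

The two reactions shown share their class: either one, taken from left to right as drawn, is a 1,3-dipolar cycloaddition of a carbonyl oxide to an alkene.

The single change between the two structures is the ring attached to C6: the 3-cyanophenyl member carries a benzene ring with a cyano group meta to that attachment, and the 2-thienyl member carries a thiophene ring bound through the carbon next to its sulfur. On the left-hand side of each reaction stand two separate molecules: the carbonyl oxide, with the methylene carbon C2, the formally positive O5 and the formally negative O7, and the alkene, with the ring-bearing C6 doubly bonded to the terminal methylene carbon C8. On the right-hand side stands one molecule, in which C6, C2, O5, O7 and C8 make up a five-membered ring and the formal charges are gone. In both reactions two bonds form, C2-C6 and O7-C8. C2-O5 drops to a single bond, and C6-C8 drops to a single bond. The changed group sits on C6 on both sides, directly on an atom whose bonds change: an alkene carbon on the left, a ring carbon of the product on the right. The cyano group and the sulfur atom lie further off, within that group.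

Structures are not part of the comparison: reactants and products are those optimised at B3LYP-D3(BJ)/def2-SVP for both levels; right-hand side less left-hand side, taken between the separate, relaxed molecules of the two sides: that is either member's reaction energy; reaction energies are ranked with their signs, the more negative being the lower, and not ranked at 1.0 kcal/mol or less apart; what is compared throughout is the electronic reaction energy in the gas phase.

At B3LYP-D3(BJ)/def2-SVP, -64.7 kcal/mol is computed as the reaction energy of the 3-cyanophenyl member, -63.0 kcal/mol as that of the 2-thienyl member: the 3-cyanophenyl member is lower in reaction energy by 1.7 kcal/mol.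

For the reaction energy at ωB97M-V/def2-TZVP the calculation returns -68.8 kcal/mol for the 3-cyanophenyl member and -67.7 kcal/mol for the 2-thienyl member, so that the 3-cyanophenyl member lies 1.1 kcal/mol lower.

The 2-thienyl member's reaction energy less the 3-cyanophenyl member's equals the energy of an exchange on paper, in which the 2-thienyl member's reaction runs forwards and the 3-cyanophenyl member's backwards.

The 3-cyanophenyl member's reaction energy shifts by -4.1 kcal/mol between B3LYP-D3(BJ)/def2-SVP and ωB97M-V/def2-TZVP; the 2-thienyl member's shifts by -4.7 kcal/mol; that takes the difference from +1.7 kcal/mol to +1.1 kcal/mol: a change of 0.6 kcal/mol.

For this class the count runs over 196 pairs, which draw on 175 reactions: the median sizes are 4.2 kcal/mol for the shift of a reaction energy and 0.9 kcal/mol for the change of a difference; in eight pairs out of ten the change stays at 1.5 kcal/mol or less; for the 136 pairs that can be ranked at B3LYP-D3(BJ)/def2-SVP, the ranking at ωB97M-V/def2-TZVP is the same in 116, reversed in none and too close to call in 20; this pair is part of that count.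

For one more pair from the class, take the difference as it stands at B3LYP-D3(BJ)/def2-SVP and use that value at ωB97M-V/def2-TZVP: eight pairs out of ten stay within 1.5 kcal/mol; the lower member stays the lower in 116 of 136 pairs that can be ranked; single reaction energies are shifted at least twice as much, 4.2 kcal/mol against 0.9 kcal/mol in the median; the 1.5 kcal/mol reflects how the differences scatter, not how accurate either level is.

This pair: a change of 0.6 kcal/mol in the difference, within the 1.5 kcal/mol that covers eight pairs in ten; the ranking is the same both times: the 3-cyanophenyl member lies lower at B3LYP-D3(BJ)/def2-SVP and at ωB97M-V/def2-TZVP.

How often such an estimate holds was counted on some computed cases of the class; for further cases it may hold less often.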